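Which bonds change in `N#C[C:4]1=[C:9](c2cccc(F)c2)[O:5][C:1](=[O:2])[C:3]1=[O:8]>>N#C[C:4]([C:9](c1cccc(F)c1)=[O:5])=[C:3]=[O:8].[C-:1]#[O+:2]`, and what margin should I keep on a further step like it?

Start with the bonds to be broken and made: O5-C1 and C1-C3 are the two that break, and the atoms that gain bonding are partners already, O5 with C9 and C3 with C4.

As drawn, from left to right, this step is a loss of carbon monoxide from a furan-2,3-dione to an alpha-oxoketene.

Look at the reactant as a five-membered ring, built from the four carbons C1, C3, C4 and C9 and the one oxygen O5. C1 carries O2 as a carbonyl oxygen and is bonded to O5 and C3 in the ring. C3 carries O8 as a second carbonyl oxygen. C4 and C9 are joined by the ring's double bond. C4 bears the cyano group, and C9 bears a fluorophenyl group with its fluorine meta to the ring carbon attached to C9.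

On the right stand two molecules. One is carbon monoxide, made of C1 and O2 alone: C1-O2, a double bond in the reactant, is a triple bond here, drawn with a formal negative charge on C1 and a formal positive charge on O2. The other is an open chain. With O5-C1 gone, O5 is bonded to C9 alone, and O5-C9 rises to a double bond. C4-C9 drops to a single bond, and C9 is then a ketone carbon, bonded to the aryl ring and C4. With C1-C3 gone, C3-C4 rises to a double bond. C3 now has two double bonds, to C4 and to O8, and is the central carbon of the ketene.

The energies are electronic, in the gas phase; both levels are run on one set of geometries, from B3LYP-D3(BJ)/def2-SVP; a reaction energy is the difference between the separate, relaxed molecules of the two sides.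

This step's reaction energy reads 23.4 kcal/mol at B3LYP/def2-SVP and 26.5 kcal/mol at B3LYP-D3(BJ)/def2-SVP; that is a shift of +3.1 kcal/mol.

Within the class, over 350 counted steps, shifts run from +2.6 kcal/mol to +3.2 kcal/mol in eight cases of ten, with a median of +3.0 kcal/mol; this step, one of those counted, lies inside that span.

For a further step of this class, the reaction energy at B3LYP-D3(BJ)/def2-SVP is estimated as the one at B3LYP/def2-SVP plus 3.0 kcal/mol, with a margin of 0.4 kcal/mol, that span's farthest reach from its median; that margin is on the change of level alone.

This step by the rule: 23.4 kcal/mol plus 3.0 kcal/mol comes to 26.4 kcal/mol; at B3LYP-D3(BJ)/def2-SVP the calculation gives 26.5 kcal/mol, 0.1 kcal/mol away, inside the margin. With the geometries unchanged, a better level, ωB97M-V/def2-TZVP, gives this step a reaction energy of +16.7 kcal/mol.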